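The bonds to sort out are all in the drawing, `O[C@@H]1[CH:7]=[N+:8]([O-:4])[C@H:5]1[NH2:2]>>[H]/[N:2]=[CH:5]\C(O)/[CH:7]=[N:8]/[OH:4]`: C5-N8 breaks, N2-H2 breaks, O4-H2 forms, and C5-N2 rises to a double bond.

I start with the left side, the starting material. It is a four-membered ring of three carbons and N8. N8 bears a formal plus charge and O4 a formal minus charge. C5 carries the amino nitrogen N2, and the ring carbon between C5 and C7 carries a hydroxyl group. On the right the ring is gone and an open chain stands in its place, with the former H2 on O4 and one hydrogen left on N2. H2 has to travel from N2 to O4 in the same step that opens the ring.

The saddle point of this step and the minima on both sides were optimised at B3LYP-D3(BJ)/def2-SVP in gas phase. At the saddle point five of the six named atoms form a ring, and a bond that changes only in its computed order, C7-N8, lies outside it. The other levels, B3LYP/def2-SVP, M06-2X/def2-TZVP and ωB97M-V/def2-TZVP, are single points on those same structures. How high is the barrier for this step? How far does that number differ from level to level? And where does the open chain stand against the ring at each level?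

Unless something else is named, an energy here is an electronic energy at B3LYP-D3(BJ)/def2-SVP in the gas phase, and a barrier is counted from the minimum at the reactant end of the path. Take the dispersion term to begin with, the one difference between the first two level names: at B3LYP-D3(BJ)/def2-SVP, in electronic energy, the D3(BJ) dispersion term moves the barrier, counted from the minimum at the reactant end of the path, by 0.3 kcal/mol, which counts as about the same. Next comes a change of both method and basis set: set against B3LYP-D3(BJ)/def2-SVP, M06-2X/def2-TZVP//B3LYP-D3(BJ)/def2-SVP moves the barrier, counted from the minimum at the reactant end of the path, by 0.9 kcal/mol, which counts as about the same, both in electronic energy in the gas phase. For the remaining level, set against B3LYP-D3(BJ)/def2-SVP, ωB97M-V/def2-TZVP//B3LYP-D3(BJ)/def2-SVP moves the barrier, counted from the minimum at the reactant end of the path, by 0.4 kcal/mol, which counts as about the same, both in electronic energy in the gas phase.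

In the same order of levels, with the optimisation level at the head, on the geometries optimised at B3LYP-D3(BJ)/def2-SVP, the saddle point's and those of the minima on both sides, the barrier in electronic energy above the minimum at the reactant end of the path in the gas phase comes to 50.1 kcal/mol at B3LYP-D3(BJ)/def2-SVP, 50.4 kcal/mol at B3LYP/def2-SVP, 49.2 kcal/mol at M06-2X/def2-TZVP and 49.7 kcal/mol at ωB97M-V/def2-TZVP.

That leaves the open chain against the ring. For the change from `N[C@H]1[C@H](O)C=[N+]1[O-]` to `[H]/N=C\C(O)/C=N/O`, the calculation arrives at a reaction energy in electronic energy between the minima at the two ends of the path at B3LYP-D3(BJ)/def2-SVP in the gas phase that comes to -3.9 kcal/mol. The next single point brings a reaction energy in electronic energy between the minima at the two ends of the path at B3LYP/def2-SVP//B3LYP-D3(BJ)/def2-SVP in the gas phase that comes to -4.4 kcal/mol. Then comes a reaction energy in electronic energy between the minima at the two ends of the path at M06-2X/def2-TZVP//B3LYP-D3(BJ)/def2-SVP in the gas phase that comes to -7.7 kcal/mol. The remaining level returns a reaction energy in electronic energy between the minima at the two ends of the path at ωB97M-V/def2-TZVP//B3LYP-D3(BJ)/def2-SVP in the gas phase that comes to -7.5 kcal/mol.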